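`N#[C:9][CH2:3][C:5](=O)[NH2:4]`

Bonds to begin with: what has to be made and what has to be broken among N4, C3, C5 and C9 in `N#[C:9][CH2:3][C:5](=O)[NH2:4]>>O=[C:5]=[CH2:3].N#[C:9][NH2:4]`? This step is classed by the bonds that change in it: a carbon-nitrogen bond forms, a carbon-carbon bond breaks, a carbon-nitrogen bond breaks and a carbon-carbon single bond becomes a double bond; the other members are steps that start from one molecule, taken from two public data sets and computed anew, that share this pattern. In the steps of one class the same bonds change and the same ones share an atom; the members have at most 10 non-hydrogen atoms.

What do you have in front of you? One molecule, `N#[C:9][CH2:3][C:5]([NH2:4])=O`, with a chain of three carbons, C9, C3 and C5. Start in the middle of that chain. C3 is a methylene carbon: it bears two hydrogens and has C9 and C5 as its carbon neighbours. Now take the end with C9, which is the carbon of the cyano group, triple-bonded to a nitrogen that carries no label. And the other end? C5 is the carbon of a primary amide group, and it bears a doubly bonded oxygen and the amino nitrogen N4, which has two hydrogens of its own.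

What happens to these atoms? You can read it off the labels: N4-C9 forms, C3-C9 breaks, N4-C5 breaks, and C5-C3 rises to a double bond. Where do the reacting atoms stand at the saddle point? There, C3, C5, N4 and C9 form a ring of four atoms. And what comes out? You get two molecules: `[CH2:3]=[C:5]=O`, a ketene, in which C5 has double bonds to C3 and to oxygen, and `N#[C:9][NH2:4]`, cyanamide, in which C9 bears the amino nitrogen N4.

Measured from the minimum at the reactant end of the path, the two barriers share one level, B3LYP-D3(BJ)/def2-SVP, which also gave geometries and harmonic frequencies; the gas counts as ideal, 1 atm, 298.15 K; in this class one molecule passes through the saddle point. A free energy of activation holds more than the electronic barrier: the changes in zero-point energy and thermal enthalpy, and the entropy change times minus the temperature. In electronic energy the barrier is 91.2 kcal/mol, in free energy 89.0 kcal/mol: this step's correction comes to -2.2 kcal/mol. 387 steps of the class are counted: their median correction is -1.9 kcal/mol, and four of five run from -3.4 kcal/mol to -0.8 kcal/mol; this step's correction lies inside that range. To estimate a further step of this class, take 1.9 kcal/mol off its electronic barrier and expect to be within 1.5 kcal/mol, as for at least four in five counted steps. Here: 89.3 kcal/mol with the median correction, 89.0 kcal/mol by the calculation: 0.3 kcal/mol apart, inside the margin.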